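`C[C:2](N)=[O:5].O[C:7]#[CH:6]`

Four atoms make up the ring in which the bonds change: C2, O5, C7 and C6. C2 and O5 are the carbonyl carbon and the carbonyl oxygen of the amide `C[C:2](N)=[O:5]`, where C2 also carries a methyl group and an amino group. C7 and C6 are the two carbons of the triple bond in `[CH:6]#[C:7]O`; C7 bears the hydroxyl group and C6 bears a hydrogen. With labels the reaction is `C[C:2](N)=[O:5].O[C:7]#[CH:6]>>C[C:2]1(N)[O:5][C:7](O)=[CH:6]1`.

What has to happen to reach the product `C[C:2]1(N)[CH:6]=[C:7](O)[O:5]1`? C2-C6 forms and O5-C7 forms. Within the amide, C2-O5 drops to a single bond. The alkyne bond C7-C6 is drawn as a double bond in the product. The product is a ring of four members made of one oxygen and three carbons, with the methyl and amino groups still on C2 and the hydroxyl group still on C7.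

Three things are open. Do the two new bonds close side by side or one after the other? Where on the path does the transition state lie? How high is the climb?

Two conventions are needed to follow the path. On the bonds, by bond order is meant the Wiberg bond order in the IAO basis, by charge the IAO charge. On the energies, what follows is electronic energy at B3LYP-D3(BJ)/def2-SVP in the gas phase wherever nothing else is named, with each barrier counted from the complex of the two partners.

Where do the four atoms stand at the reactant end of the stretch? The two distances to look at are the one between the carbonyl carbon and the hydrogen-bearing alkyne carbon, and the one between the carbonyl oxygen and the hydroxyl-bearing carbon. In the calculation, 1% into the stretch of the path in which the bonds change, the electronic energy at B3LYP-D3(BJ)/def2-SVP in the gas phase stands at 38.9 kcal/mol above the complex of the two partners; C2-C6 is 2.90 Å long (bond order 0.00), O5-C7 is 2.08 Å long (0.12).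

Which of the two contacts turns into a bond sooner? The computed bond orders settle it: along the path C2-C6 lags behind O5-C7. Each bond has its own midpoint on the path: O5-C7 is half changed at 27% of the stretch of the path in which the bonds change, and C2-C6 is half changed at 53% of that stretch.

Where does the top of the energy profile come? By the computed path, the transition state lies at 31% of that stretch. The same two contacts are worth a look at that place: 31% into the stretch of the path in which the bonds change, the electronic energy at B3LYP-D3(BJ)/def2-SVP in the gas phase stands at 57.4 kcal/mol above the complex of the two partners; C2-C6 is 2.62 Å long (bond order 0.09), O5-C7 is 1.58 Å long (0.64).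

How high is the climb, then? The optimised saddle point has a barrier in electronic energy above the complex of the two partners at B3LYP-D3(BJ)/def2-SVP in the gas phase that comes to 57.4 kcal/mol. A second energy on the same geometries yields a barrier in electronic energy above the complex of the two partners at ωB97M-V/def2-TZVP//B3LYP-D3(BJ)/def2-SVP in the gas phase that comes to 53.4 kcal/mol.

What is left to see beyond the top? The thing to look at now is the pair of ring bonds at the product end of the stretch, and the energy that goes with them. There, 99% into the stretch of the path in which the bonds change, the electronic energy at B3LYP-D3(BJ)/def2-SVP in the gas phase stands at 10.0 kcal/mol above the complex of the two partners; C2-C6 is 1.58 Å long (bond order 0.93), O5-C7 is 1.36 Å long (1.03).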